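`Cl[C:7]#[N+:2][N-:3]c1ccccc1.C[C:1](C)=[CH2:6]`

The one change: of the two methyl groups on C1 of the alkene, one is replaced by an acetyl group, and the other stays. Everything else is identical. The methyl member runs as `Cl[C:7]#[N+:2][N-:3]c1ccccc1.C[C:1](C)=[CH2:6]>>C[C:1]1(C)[C:7](Cl)=[N:2][N:3](c2ccccc2)[CH2:6]1`. The acetyl member brings `C=C(C)C(C)=O` to the same partner, `ClC#[N+][N-]c1ccccc1`, and ends at `CC(=O)[C@@]1(C)CN(c2ccccc2)N=C1Cl`.

Reading the drawing: C7, which carries the chlorine, joins C1, and N3, which carries the phenyl ring, joins the methylene carbon C6. Two bonds form, C7-C1 and N3-C6, and a five-membered ring closes through C1, C7, N2, N3 and C6. The double bond C1-C6 drops to a single bond, and the triple bond C7-N2 drops to a double bond. The swapped group stands directly on C1, an atom that takes a new bond, and one bond away from C6, the other alkene carbon.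

Open points for these notes. How high is the barrier with each group? How far has each new bond come at the transition state? What charge do C1 and C6 carry there? And where does each reaction end?

Barriers next. What follows is electronic energy at ωB97M-V/def2-TZVP on geometries from B3LYP-D3(BJ)/def2-SVP in the gas phase, with each barrier counted from the separated molecules, wherever nothing else is named. Going from the methyl member to the acetyl member lowers the barrier in electronic energy above the separated molecules at ωB97M-V/def2-TZVP//B3LYP-D3(BJ)/def2-SVP in the gas phase by 4.6 kcal/mol, from 5.6 kcal/mol to 1.0 kcal/mol.

Now the two transition states. By bond order is meant the Wiberg bond order in the IAO basis, by charge the IAO charge, at B3LYP-D3(BJ)/def2-SVP. The transition state is early in both members. In the acetyl member the reacting atoms form a ring of five atoms there, and the carbonyl group on C1 is s-trans.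

Bonds one at a time, beginning at the changed atom. How far has C7-C1 come, and how far has N3-C6 come at the other end of the alkene? The two members are about the same in the share of its change in bond order that C7-C1 has made, the share of its change in bond order that N3-C6 has made, the charge on C7 and the charge on N3, all at the transition state. Within the acetyl member alone, N3-C6 and C7-C1 are about equally far along at the transition state of the acetyl member.

That leaves the two alkene carbons, starting with the one that carries the new group. The charge on C1 at the transition state of the acetyl member, -0.03 e, is more negative than that at the transition state of the methyl member, 0.04 e. At the methylene end, the charge on C6 at the transition state of the methyl member, -0.29 e, is more negative than that at the transition state of the acetyl member, -0.26 e.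

Where does each reaction end? Both close the ring drawn above, and the energy of that closure comes out like this: the reaction energy in electronic energy between the separate, relaxed molecules of the two sides at ωB97M-V/def2-TZVP//B3LYP-D3(BJ)/def2-SVP in the gas phase for the methyl member, -75.9 kcal/mol, is lower than that for the acetyl member, -73.9 kcal/mol.

One further pair of barriers, to set beside the earlier pair. The barrier in electronic energy above the separated molecules at B3LYP-D3(BJ)/def2-SVP in the gas phase for the methyl member, 1.1 kcal/mol, is higher than that for the acetyl member, -3.3 kcal/mol.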